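Bonds to make and bonds to break: in `N#C[C:6]#[N+:5][O-:9].O=C/[CH:7]=[CH:3]/C(F)(F)F>>N#C[C:6]1=[N:5][O:9][C@H:7](C=O)[C@H:3]1C(F)(F)F` the two to make are C6-C3 and O9-C7, and as drawn none breaks outright. The partners are `N#CC#[N+][O-]` and `O=C/C=C/C(F)(F)F`, and what comes out is `N#CC1=NO[C@H](C=O)[C@H]1C(F)(F)F`. As drawn, from left to right, this step is a 1,3-dipolar cycloaddition of a nitrile oxide to an alkene.

Take the nitrile oxide atom by atom. Its reacting chain runs from O9 through N5 to C6, with a formal plus charge on N5 and a formal minus charge on O9. C6 has a triple bond to N5, carries no hydrogen, and has a cyano group on its other side. That puts a second carbon-nitrogen triple bond right next to the reacting carbon, and this one stays out of the bond changes.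

The alkene is a simple chain of four carbons with a substituent at each end of the double bond. C7 and C3 each carry one hydrogen. C7 also carries a formyl group, with the aldehyde carbon joined directly to it. C3 carries a trifluoromethyl group. As drawn, the two groups stand trans across the double bond.

Now pair the ends. C6 goes onto C3, and O9 goes onto C7. The oxygen of the nitrile oxide therefore lands on the carbon with the aldehyde, and the carbon with the cyano group lands on the carbon with the trifluoromethyl group. At the saddle point the reacting atoms C6, N5, O9, C7 and C3 form a ring of five atoms, and the carbonyl of the formyl group lies s-cis to the reacting C3-C7 double bond.

Then the bookkeeping. C6-N5 drops to a double bond, and C3-C7 drops to a single bond. N5-O9 is drawn as a single line on both sides, and the formal charges on N5 and O9 are gone in the product.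

The product is a ring of five atoms, running C6, N5, O9, C7, C3 and back to C6, with one double bond in it. The cyano, formyl and trifluoromethyl groups come through as drawn, each on its own ring carbon. C7 and C3 are now neighbouring stereocentres, each with its one hydrogen.

A bond's progress is the share made of its change in Wiberg bond order from end to end of the path; the energies, electronic, in the gas phase, at B3LYP-D3(BJ)/def2-SVP, count from the complex of the two partners. The step has a barrier of 13.2 kcal/mol and a reaction energy of -33.4 kcal/mol. At the saddle point C6-C3 measures 2.19 Å (bond order 0.30) and O9-C7 measures 2.35 Å (bond order 0.20). At the saddle point the two forming bonds have come 26% of their way on the mean; its class, 1,461 steps computed alike, has a median of 26%, with eight of ten from 21% to 31%: this step lies inside that span. Up to a reaction energy of -34.6 kcal/mol, their median, these steps make up the more downhill half, with saddle points at a median of 24%; the other half at 29%: in this class the bonds have come less far at the saddle points of the more downhill steps; this step is of the less downhill half. Beside two other classes computed alike, from the most downhill on, each with its median reaction energy and the median of how far the bonds have come at its saddle points: this step's own class, 1,461 steps: -34.6 kcal/mol, 26%; 142 steps of the kind a loss of carbon dioxide from a beta-lactone ([2+2] cycloreversion to an alkene): -14.7 kcal/mol, 59%; 333 steps of the kind a cheletropic loss of carbon monoxide from a cyclic ketone to a diene: +28.4 kcal/mol, 58%. On a next step of this step's class allow for 5 points to either side of the class's median: eight of ten or more of its steps lie within that; less far the more downhill that next step is. This step's reaction energy is better taken from ωB97M-V/def2-TZVP, which on the same geometries gives -45.1 kcal/mol. At ωB97M-V/def2-TZVP the median reaction energy for this step's class would be about -45 kcal/mol in place of -34.6 kcal/mol.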